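`O=[S:4]1(=O)[CH2:6][C:7](Cl)=[CH:1][C@H:9]1c1ccccc1>>O=[S:4]=O.Cl[C:7](=[CH2:6])/[CH:1]=[CH:9]\c1ccccc1`

`O=[S:4]1(=O)[CH2:6][C:7](F)=[CH:1][C@H:9]1c1ccccc1>>O=[S:4]=O.F[C:7](=[CH2:6])/[CH:1]=[CH:9]\c1ccccc1`

Read from left to right, both reactions drawn here are of one class: each is a cheletropic loss of sulfur dioxide from a 3-sulfolene to a diene.

The two structures differ at a single position: the chloro member carries a chlorine atom on C7, and the fluoro member carries a fluorine atom there. Each reactant is a five-membered ring that holds one sulfur atom and four carbon atoms. The sulfur atom, S4, bears two oxygen atoms and is bonded to C6, a methylene carbon, and to C9, which bears a hydrogen atom and the phenyl group. C6 is bonded to C7, C7 is double-bonded to C1, and C1 is bonded to C9. In both members, two bonds break, C6-S4 and C9-S4, and the drawing shows no bond forming between separate atoms. Along the carbon chain, C6-C7 rises to a double bond, C1-C9 rises to a double bond, and C7-C1 drops to a single bond. The halogen on C7 stands on a carbon with no bond to sulfur: C7 is next to C6, one of the two carbons that part from S4, and two bonds away from C9, the other. The products are sulfur dioxide, made up of S4 and its two oxygen atoms, and a diene whose four-carbon chain runs C6, C7, C1, C9, with the halogen on C7 and the phenyl group on C9.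

The energies in both media rest on the geometries optimised in the gas phase; no lower barrier is named where the two lie within 1.0 kcal/mol; both members' barriers are counted from the reactant at its lowest located minimum; every barrier below is an electronic energy at B3LYP-D3(BJ)/def2-SVP.

In the gas phase, the chloro member has a barrier of 19.0 kcal/mol and the fluoro member one of 17.7 kcal/mol; the gap is 1.3 kcal/mol, and the lower barrier is the fluoro member's.

In a conductor-like polarizable continuum model of toluene the barrier is 19.5 kcal/mol for the chloro member and 18.1 kcal/mol for the fluoro member: the two lie 1.4 kcal/mol apart, and the fluoro member has the lower barrier.

From the gas phase to the conductor-like model of toluene the chloro member's barrier moves by +0.5 kcal/mol and the fluoro member's by +0.4 kcal/mol; the gap between the two, counted as the fluoro member's barrier less the chloro member's, changes from -1.3 kcal/mol to -1.4 kcal/mol, by 0.1 kcal/mol.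

For the 397 pairs counted in this class, which 293 reactions make up, a barrier's move has a median size of 0.6 kcal/mol, a gap's move one of 0.4 kcal/mol, and eight of ten gaps move by no more than 0.8 kcal/mol; counted over the 225 pairs whose gap is called in the gas phase: the same order in the conductor-like model of toluene in 197, the other order in none, too close to call in 28; the count holds this pair too.

Where a further pair of the class comes in, take the gap in the gas phase as the estimate of the gap in the conductor-like model of toluene, usually to within 0.8 kcal/mol; the barriers themselves move somewhat further: 0.6 kcal/mol in the median against 0.4 kcal/mol, less than twice as far; none of these numbers says how accurate the continuum model is.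

The gap of this pair moves by 0.1 kcal/mol, which lies within the 0.8 kcal/mol of eight in ten; the pair's order holds: the fluoro member has the lower barrier in the gas phase and in the conductor-like model of toluene.

How often such an estimate holds was counted on some computed cases of the class; for further cases it may hold less often.

Outside that comparison, on the same geometries, the more reliable ωB97M-V/def2-TZVP gives gas-phase barriers of 34.5 kcal/mol for the chloro member and 32.8 kcal/mol for the fluoro member.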